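`C[Si](C)(C)[C:8](/[CH:3]=[N:5]/C)=[C:4](\C)[CH3:2]>>C[Si](C)(C)/[C:8](=[CH:3]/[NH:5]C)[C:4](C)=[CH2:2]`

`C/[N:5]=[CH:3]/[C:8](C1CCC1)=[C:4](/C)[CH3:2]>>C[NH:5]/[CH:3]=[C:8](/C1CCC1)[C:4](C)=[CH2:2]`

Each of the two reactions drawn here, read from left to right, is a [1,5] sigmatropic shift of hydrogen from a methyl group, cis to the imine carbon and facing the lone pair of nitrogen, to the nitrogen of a 1-azadiene, giving a dienamine.

The trimethylsilyl member and the cyclobutyl member share the same five-atom chain of C2, C4, C8, C3 and N5, and each reactant is an azadiene: C3 carries one hydrogen and is double-bonded to N5, N5 carries a methyl group, and C8 is double-bonded to C4. C4 carries two methyl groups, and C2 is the carbon of the one that bears H2. In both reactions H2 passes from carbon to nitrogen: the H2-N5 bond forms and the H2-C2 bond breaks. In the same step C2-C4 rises to a double bond, C4-C8 drops to a single bond, C8-C3 rises to a double bond and C3-N5 drops to a single bond. The one group that differs stands on C8: a silicon atom with three methyl groups in the trimethylsilyl member, a four-membered carbon ring joined through one ring carbon in the cyclobutyl member. C8 neither gains nor loses a bond to any atom, and it lies two bonds from C2 and two bonds from N5. Each product is a dienamine in which N5 carries the former H2 and its methyl group, C3 is double-bonded to C8, and C4 bears a methylene end, C2, and its remaining methyl group.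

For either member a barrier is the height above the reactant at its lowest located minimum; gaps of 1.0 kcal/mol or less are left uncalled; all barriers here come from one level, B3LYP-D3(BJ)/def2-SVP, in the gas phase; both kinds of energy are computed on one set of geometries, optimised at B3LYP-D3(BJ)/def2-SVP, with the harmonic frequencies from there; the free energies are for 298.15 K, each molecule taken as an ideal gas at 1 atm.

For the trimethylsilyl member the barrier in electronic energy is 22.2 kcal/mol, for the cyclobutyl member it is 23.8 kcal/mol: the two lie 1.6 kcal/mol apart, and the trimethylsilyl member has the lower barrier.

In free energy one finds a barrier of 20.1 kcal/mol for the trimethylsilyl member and of 22.3 kcal/mol for the cyclobutyl member: the two lie 2.2 kcal/mol apart, and the trimethylsilyl member has the lower barrier.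

Going from electronic energy to free energy, the barrier of the trimethylsilyl member moves by -2.1 kcal/mol, that of the cyclobutyl member by -1.5 kcal/mol; with its sign, as the cyclobutyl member's barrier less the trimethylsilyl member's, the gap reads +1.6 kcal/mol and then +2.2 kcal/mol: a move of 0.6 kcal/mol.

Across 59 counted pairs of 47 reactions in this class, 1.9 kcal/mol is the median size of a barrier's move and 0.4 kcal/mol that of a gap's; eight of ten gaps move by 0.9 kcal/mol or less; where the gap is called in electronic energy, in 44 pairs, the order holds in free energy in 44, turns in none and is too close to call in none; this pair is one of those counted.

With a further pair of the class in view, the gap in electronic energy stands for the gap in free energy, give or take 0.9 kcal/mol in eight cases of ten; the barriers themselves move at least twice as far: 1.9 kcal/mol in the median against 0.4 kcal/mol; the 0.9 kcal/mol comes from the spread of the gaps' moves and says nothing of the error of the harmonic treatment.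

Here the gap moves by 0.6 kcal/mol, which is within the allowance of 0.9 kcal/mol; the pair's order holds: the trimethylsilyl member has the lower barrier in electronic energy and in free energy.

How often such an estimate holds was counted on some computed cases of the class; for further cases it may hold less often.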